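`O=[S@:8](C1CC1)[O:5][CH2:7][CH:3]=[CH2:9]`

On the sulfur S8 of the sulfinate `O=[S@:8](C1CC1)[O:5][CH2:7][CH:3]=[CH2:9]` sit a doubly bonded oxygen, a three-membered carbon ring and the oxygen O5; O5 carries the allyl chain through its methylene carbon C7, and C7 is joined to the alkene carbon C3, whose double bond runs to the terminal methylene carbon C9. S8 is drawn with a defined configuration in this sulfinate. The sulfone `O=[S@@:8](C1CC1)([CH2:9][CH:3]=[CH2:7])=[O:5]` has C9 on S8, with O5 as its second doubly bonded oxygen. The step drawn here, read from left to right, is a [2,3] rearrangement of an allyl sulfinate to an allyl sulfone. Between these two structures the new bond C9-S8 forms and C7-O5 breaks. In the same step C9-C3 drops to a single bond, C3-C7 rises to a double bond and O5-S8 rises to a double bond. At the saddle point S8, O5, C7, C3 and C9 form a ring of five atoms. Barriers are heights above the reactant at its lowest located minimum; no structure was relaxed in a solvent model: each such model acts on the gas-phase geometries as they are; all barriers rest on electronic energies from B3LYP-D3(BJ)/def2-SVP. This step's barrier is 35.4 kcal/mol in the gas phase and 33.9 kcal/mol in a conductor-like polarizable continuum model of toluene; the shift with the change of medium is -1.5 kcal/mol. Looking at all 96 counted steps of this class, the shift of the barrier has -1.7 kcal/mol as its median and -2.4 kcal/mol to -1.4 kcal/mol as the span of eight in ten; this step is one of the counted; it lies within that span. Where a further step of this class comes in, its barrier in the gas phase less 1.7 kcal/mol stands for the one in the conductor-like model of toluene, in most cases within 0.7 kcal/mol (so far does the span reach from its median); no error of a continuum model is in that margin, only the spread of the shift. Carried out on this step, the rule gives 35.4 kcal/mol less 1.7 kcal/mol, that is 33.7 kcal/mol; computed in the conductor-like model of toluene, the barrier is 33.9 kcal/mol, so that 0.2 kcal/mol lies between the two, inside the margin; with nothing taken off the gap would be 1.5 kcal/mol.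

How often such an estimate holds was counted on some computed cases of the class; for further cases it may hold less often.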